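`[BH3-:9][NH3+:5].C[C:8](CF)=[O:3]`

The forecaster pictured H9 on boron as hydridic and H5 on nitrogen as protic. It reasoned that H9 should go to the electrophilic carbon C8. It reasoned that H5 should go to O3.

The step drawn here, read from left to right, is a transfer of two hydrogens from an amine borane to a carbonyl group.

Partner A is `[BH3-:9][NH3+:5]`, which bears H5, N5, H9 and B9, and partner B is `C[C:8](=[O:3])CF`, which bears O3 and C8.

I read the drawings next. Boron and nitrogen are joined in partner A, and each carries three hydrogens. Boron bears the negative formal charge and nitrogen the positive one. Partner B is a ketone. C8 carries a methyl group and a fluoromethyl group, and it is double bonded to O3. Two bonds must form, H5-O3 and H9-C8. Two bonds must break, H5-N5 and B9-H9. C8-O3 drops to a single bond. On the product side C8 carries the former H9 and O3 carries the former H5. Boron and nitrogen each keep two hydrogens. I commit to that reading and go back to the forecast.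

The forecaster reasoned that the fluoromethyl group would pull electron density from C8. It expected that carbon to resist hydride attack less than the carbonyl carbon of a plain dialkyl ketone. It reasoned that O3 would be slightly less basic and that this would work against the proton transfer only weakly. It concluded that the barrier would lie below that of a simple dialkyl ketone.

The geometry came next. The forecaster reasoned that the hydride transfer would run ahead of the proton transfer. It argued that the boron-hydrogen bond would be the weaker one. It pictured H9 roughly midway between boron and C8. It expected H5 to stay mainly on N5, with its contact to O3 still developing. The forecaster concluded that one transfer running on and the other trailing would give a central transition state.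

Now I turn to the calculation. How high is the climb? What follows is electronic energy at ωB97M-V/def2-TZVP on geometries from B3LYP-D3(BJ)/def2-SVP in the gas phase wherever nothing else is named, with each barrier counted from the complex of the two partners. For this step the calculation gives a barrier in electronic energy above the complex of the two partners at ωB97M-V/def2-TZVP//B3LYP-D3(BJ)/def2-SVP in the gas phase that comes to 15.5 kcal/mol.

The blind forecast of 16.0 kcal/mol for the barrier in electronic energy above the complex of the two partners at ωB97M-V/def2-TZVP//B3LYP-D3(BJ)/def2-SVP in the gas phase lies 0.5 kcal/mol over the calculated value and counts as a hit.

Across the whole step I get a -14.7 kcal/mol reaction energy in electronic energy between the minima at the two ends of the path at ωB97M-V/def2-TZVP//B3LYP-D3(BJ)/def2-SVP in the gas phase. Next comes the cost to each partner at the saddle point. The electronic distortion energy of partner A at B3LYP-D3(BJ)/def2-SVP in the gas phase, 19.5 kcal/mol, is larger than that of partner B, 15.1 kcal/mol. Between the two stands an electronic interaction energy of -35.2 kcal/mol between the two distorted partners at the transition state at B3LYP-D3(BJ)/def2-SVP in the gas phase. I check the frontier orbitals and move on. The gap from the HOMO of partner A to the LUMO of partner B at B3LYP-D3(BJ)/def2-SVP, 6.5 eV, is smaller than the gap from the HOMO of partner B to the LUMO of partner A at B3LYP-D3(BJ)/def2-SVP, 7.3 eV.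

Now the geometry, one hydrogen at a time. The saddle point is real, with a single imaginary frequency of 750i cm-1. H5 starts on N5, with an H5-N5 distance of 1.03 Å at the reactant end of the path. The optimised structure then has an H5-N5 distance of 1.15 Å at the transition state.

The forecast of 1.12 Å for H5-N5 is 0.03 Å shorter than the calculated value and counts as a hit.

I follow H5 to its new partner. H5 finishes on O3, with an H5-O3 distance of 0.97 Å at the product end of the path. Back at the saddle point, the computed structure has an H5-O3 distance of 1.35 Å at the transition state.

The forecast of 1.45 Å for H5-O3 is 0.10 Å longer than the calculated value and counts as a hit.

I go to H9. It starts on B9, with a B9-H9 distance of 1.23 Å at the reactant end of the path, and the saddle point has a B9-H9 distance of 1.35 Å at the transition state. The new bond to C8 ends with an H9-C8 distance of 1.11 Å at the product end of the path, and the saddle point has an H9-C8 distance of 1.41 Å at the transition state.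

Lengths are done, and I want bond orders. Bond orders are Wiberg bond orders in the IAO basis, at B3LYP-D3(BJ)/def2-SVP. The two other bonds on my list carry a C8-O3 bond order of 1.36 at the transition state and a B9-N5 bond order of 0.91. For the hydrogen on oxygen and the hydrogen on carbon, the bond order of H5-O3 at the transition state, 0.30, is smaller than that of H9-C8, 0.39.

How far has each bond come? H5-O3 stands at 29% of its change in bond order at the transition state, and H5-N5 stands at 29% of its change in bond order. H5-O3 and H5-N5 are about equally far along at the transition state. On the other hydrogen, B9-H9 stands at 45% of its change in bond order at the transition state, and H9-C8 stands at 42% of its change in bond order. B9-H9 is further along than H5-N5 at the transition state. Over all four, the four forming and breaking bonds have made 36% of their change in bond order on average at the transition state. The structure has a synchronicity of 0.87 at the transition state.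

The blind forecast that the transition state would be central does not hold: the saddle point is early.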